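Bonds to track, labels read off `CCO[C@H:2]1[O:6][O:8][O:5][C@@H:3]1C>>C/[CH:3]=[O+:5]\[O-:8].CCO[CH:2]=[O:6]`: C3-C2 breaks and O8-O6 breaks, while C3-O5 rises to a double bond and O6-C2 rises to a double bond. Two bonds break, and no bond forms between atoms that start unconnected.

Now the molecules, one at a time. The reactant, `CCO[C@H]1OOO[C@@H]1C`, is a five-membered ring: two neighbouring carbons and three oxygens in an unbroken chain. With labels, `CCO[C@H:2]1[O:6][O:8][O:5][C@@H:3]1C`, the walk round the ring goes C2, O6, O8, O5, C3 and back to C2. As drawn, from left to right, this step is a cycloreversion of a primary ozonide to a carbonyl oxide and a carbonyl compound.

The carbonyl oxide is `C/[CH:3]=[O+:5]\[O-:8]`. C3 keeps its methyl group and its hydrogen and is drawn doubly bonded to O5, which carries a formal plus charge. O8 is the end atom on O5 and carries a formal minus charge. The carbonyl compound is `CCO[CH:2]=[O:6]`, ethyl formate. C2 keeps its ethoxy group and its hydrogen, and O6 is its carbonyl oxygen.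

Where does the ring come apart? The carbon-carbon link goes, and the chain of three oxygens is cut between O8 and O6. O8 stays on O5, and the pair leaves with C3 as a three-atom unit. O6 leaves with C2 as a two-atom unit. Atom check: the five ring atoms of the left side are all there on the right, three in one product and two in the other.

What the reacting carbons bear, as drawn: C2 starts with single bonds to O6, C3, the ethoxy oxygen and a hydrogen. C3 starts with single bonds to O5, C2, the methyl carbon and a hydrogen. The two ring carbons therefore differ in one substituent, an ethoxy group on C2 and a methyl group on C3. The ethoxy oxygen sits directly on a reacting carbon, and its bond to C2 is drawn single on both sides. Both ring carbons carry stereo marks in the reactant, and neither carries one in the products.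

Counted from the minimum at the reactant end of the path, the energies are electronic, at B3LYP-D3(BJ)/def2-SVP in the gas phase; how far a bond has come is measured by the share made of its change in Wiberg bond order from end to end of the path. 8.4 kcal/mol is the barrier, -30.4 kcal/mol the reaction energy. The saddle point in numbers: C3-C2 1.73 Å (bond order 0.66) and O8-O6 2.00 Å (bond order 0.42). 43%: so far, on the mean, the two breaking bonds have come at the saddle point; over 32 steps of the class, computed alike, the median is 54%, and the middle eight tenths run from 53% to 58%: this step lies under the lower end of that span. Halved at the median of their reaction energies, -10.1 kcal/mol, these steps show a median of 54% at the saddle points of the more downhill half and of 56% in the other half: in this class the bonds have come less far at the saddle points of the more downhill steps; this step is of the more downhill half. The 87 classes computed alike, cut in three by their median reaction energies: in the most downhill third (-107.9 kcal/mol to -31.5 kcal/mol) the classes' saddle points lie at a median of 27%, in the middle third at 39%, in the third at the uphill end (-9.5 kcal/mol to +39.7 kcal/mol) at 51%; this step's class, at -10.1 kcal/mol, is of the middle third; for related steps textbooks know this direction, the more downhill the earlier the saddle point, as the Hammond postulate. In 0 of every 100 steps of this step's class the bond that stands in C3-C2's place is further along at the saddle point than the one in O8-O6's, in 91 the other way round; in 9 the two are level or no call can be made; in this step O8-O6 is the further along.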